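`C/[N:8]=[C:9](\O)[C@@H:2](C)[CH2:7]O`

The ring to keep in mind has four atoms, C2, C7, N8 and C9, and every bond change of this step happens inside it. The reaction as drawn: `C/[N:8]=[C:9](\O)[C@@H:2](C)[CH2:7]O>>C[N:8](/[C:9](O)=[CH:2]/C)[CH2:7]O`. Reactant side: N8 carries a methyl group and is double-bonded to C9. C9 carries a hydroxyl group and is joined to C2, which holds a methyl group, a hydrogen and C7. C7 is a methylene carbon with a hydroxyl group on it. Product side: C7 is bonded to N8, so N8 now carries a methyl group, C7 and C9, and C2 is double-bonded to C9. In words, the methylene carbon with its hydroxyl group moves from C2 to N8, and C9 keeps its own hydroxyl group.

Four bonds are in play. C7-N8 forms. C2-C7 breaks. C2-C9 rises to a double bond, and C9-N8 drops to a single bond. What is open for me: where the transition state lies on the way, how high it stands, and how the two bonds at C7 are timed.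

Conventions for these notes: energies are given in electronic energy at B3LYP-D3(BJ)/def2-SVP in the gas phase, unless something else is named, and a barrier is counted from the minimum at the reactant end of the path. Also, by bond order is meant the Wiberg bond order in the IAO basis.

Now along the path, starting from the reactant end. The atom to watch is C7, with its bonds to C2 and N8. 1% into the stretch of the path in which the bonds change, the electronic energy at B3LYP-D3(BJ)/def2-SVP in the gas phase stands at 24.5 kcal/mol above the minimum at the reactant end of the path; C7-N8 is 2.68 Å long (bond order 0.02), C2-C7 is 1.79 Å long (0.89).

Where does the transition state lie? The transition state lies at 62% of the stretch of the path in which the bonds change.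

How high does it stand? The calculation finds a barrier of 89.1 kcal/mol in electronic energy above the minimum at the reactant end of the path at B3LYP-D3(BJ)/def2-SVP in the gas phase. Right beside it goes a barrier of 96.3 kcal/mol in electronic energy above the minimum at the reactant end of the path at ωB97M-V/def2-TZVP//B3LYP-D3(BJ)/def2-SVP in the gas phase.

Do the bonds at C7 change together or one after the other? Along the path C2-C7 changes before C7-N8. Per bond, C2-C7 reaches half of its change at 48% of the stretch of the path in which the bonds change, and C7-N8 reaches half of its change at 68% of that stretch. Along the path the bonds change in one stage.

How far have the bond changes come at the transition state? Judged by how far the bond changes have come at the transition state, 55% on average (under 40% early, over 60% late), the transition state is central; the per cent of the stretch says where it lies on the way, which is another measure.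

Back to C7 and its bonds to N8 and C2. 75% into the stretch of the path in which the bonds change, the electronic energy at B3LYP-D3(BJ)/def2-SVP in the gas phase stands at 79.8 kcal/mol above the minimum at the reactant end of the path; C7-N8 is 2.04 Å long (bond order 0.64), C2-C7 is 2.63 Å long (0.05). At 75% of that stretch the path is not yet at its end: the energy there lies 65.2 kcal/mol above the minimum at the product end of the path. The step as a whole comes with a reaction energy of 14.6 kcal/mol in electronic energy between the minima at the two ends of the path at B3LYP-D3(BJ)/def2-SVP in the gas phase.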